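`N#Cc1cccc(-c2cc[n:3][c:6]([N:8]=[N+:4]=[N-:2])c2)c1`

Start with N3-N2 and the other bonds of the azide chain in this drawing: `N#Cc1cccc(-c2cc[n:3][c:6]([N:8]=[N+:4]=[N-:2])c2)c1>>N#Cc1cccc(-c2cc[n:3]3[c:6](c2)[n:8][n:4][n:2]3)c1`. The step drawn here, read from left to right, is an azide-tetrazole ring closure.

N3-N2 is the one new bond drawn, and no bond is drawn as broken. The left side is a pyridine with two substituents. C6, next to the ring nitrogen N3, carries the azide chain through N8, and the chain runs N8, N4, N2, with a formal plus charge on N4 and a formal minus charge on N2. N2 is bonded to N4 alone. N3 has two neighbours, C6 and a ring carbon bearing hydrogen, and it carries no substituent. The ring carbon para to N3 carries a phenyl ring, which has a cyano group meta to the link.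

The right side is a fused bicycle with no formal charges. Its five-membered ring is made up of N3, C6, N8, N4 and N2, four nitrogens and one carbon, and it shares N3 and C6 with the six-membered ring. N3 has three neighbours on this side: C6, its ring carbon and N2. N2 has two, N4 and N3. N8 is a ring nitrogen between C6 and N4. C6-N8 is drawn as a plain single bond on the left and as a ring bond on the right, where it gains double-bond character. N8-N4 and N4-N2 are drawn double on the left and stand as ring bonds on the right.

Both levels are run on one set of geometries, from B3LYP-D3(BJ)/def2-SVP; electronic energies in the gas phase are used throughout; by reaction energy is meant the difference between the reactant and the product, each at its lowest located minimum. At M06-2X/def2-TZVP this step's reaction energy is -1.4 kcal/mol; at ωB97M-V/def2-TZVP it is -3.7 kcal/mol: a shift of -2.3 kcal/mol. Over 401 counted steps of this class, the shift has its median at -2.4 kcal/mol; -2.9 kcal/mol to -2.2 kcal/mol holds eight of ten; this step, one of those counted, lies inside that span. With a further step of this class in hand, take 2.4 kcal/mol off its reaction energy at M06-2X/def2-TZVP to estimate the one at ωB97M-V/def2-TZVP; the margin is 0.5 kcal/mol, that span's farthest reach from its median; what the margin covers is the shift's spread among the counted steps, not the error of either level. Applied to this step, the rule turns -1.4 kcal/mol into -3.8 kcal/mol (less 2.4 kcal/mol); at ωB97M-V/def2-TZVP the calculation gives -3.7 kcal/mol, 0.1 kcal/mol away, inside the margin.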